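The reaction `FC(F)(F)[C:6]#[N+:2][O-:3].C[C:7](C)=[N:9]C(F)(F)F>>C[C:7]1(C)[O:3][N:2]=[C:6](C(F)(F)F)[N:9]1C(F)(F)F` has to form two new bonds, C6-N9 and O3-C7, and in the same step C6-N2 drops to a double bond and N9-C7 drops to a single bond. Every atom of both reactants stays in the product. As drawn, from left to right, this step is a 1,3-dipolar cycloaddition of a nitrile oxide to an imine.

What are the two molecules? One is the nitrile oxide `FC(F)(F)[C:6]#[N+:2][O-:3]`. Its reacting part is a chain of three atoms, C6, N2 and O3, in which C6 is triple-bonded to N2 and N2 is bonded to O3. N2 carries the formal positive charge and O3 the formal negative charge. The other is the imine `C[C:7](C)=[N:9]C(F)(F)F`, and its reacting part is the double bond between C7 and N9.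

Which end meets which? C6, at one end of the chain, bonds to N9. O3, at the other end of the chain, bonds to C7. N2 gains no new partner and stays between C6 and O3. Both ends of the chain are therefore tied to the two atoms of the imine double bond, and at the saddle point the reacting atoms form a ring of five atoms.

What do the reacting atoms bear? C6 bears a trifluoromethyl group, and N9 bears a trifluoromethyl group as well, so the new bond C6-N9 joins two atoms that each carry that group. C7 bears two methyl groups and no hydrogen. N2 and O3 bear no substituent at all.

What stands at the end of the step? The product is `C[C:7]1(C)[O:3][N:2]=[C:6](C(F)(F)F)[N:9]1C(F)(F)F`. Going round its ring from C7, the atoms are O3, N2, C6 and N9, and N9 is bonded back to C7. C7 now holds its two methyl groups, O3 and N9. The double bond between C6 and N2 lies inside the ring, and the two trifluoromethyl groups stand on the neighbouring ring atoms C6 and N9. The product as drawn carries no formal charges.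

Energies are electronic, at B3LYP-D3(BJ)/def2-SVP in the gas phase, counted from the complex of the two partners; how far a bond has come means the share made of its change in Wiberg bond order between the path's two ends. 14.8 kcal/mol is the barrier, -33.2 kcal/mol the reaction energy. At the saddle point C6-N9 measures 2.02 Å (bond order 0.34) and O3-C7 measures 2.47 Å (bond order 0.16).

The 35 steps of its class, computed alike, have a median of 24% for how far the two forming bonds have come at the saddle point, and eight of ten lie between 20% and 27%; here it is 24% on the mean: this step lies inside that span. Halved at the median of their reaction energies, -33.2 kcal/mol, these steps show a median of 23% at the saddle points of the more downhill half and of 25% in the other half: in this class the bonds have come less far at the saddle points of the more downhill steps; this step is of the more downhill half. Beside two other classes computed alike, from the most downhill on, each with its median reaction energy and the median of how far the bonds have come at its saddle points: a 1,3-dipolar cycloaddition of an azomethine ylide to an alkene, 259 steps: -43.0 kcal/mol, 27%; this step's class, 35 steps: -33.2 kcal/mol, 24%; an azide-tetrazole ring closure, 385 steps: +0.9 kcal/mol, 36%. On a next step of this step's class allow for 4 points to either side of the class's median: eight of ten or more of its steps lie within that; less far the more downhill that next step is. At the more reliable ωB97M-V/def2-TZVP the median reaction energy for the azide-tetrazole ring closure would be about -5 kcal/mol in place of +0.9 kcal/mol, so over half of the steps counted for it are downhill, not uphill.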